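`CO[C:3]1=[CH:8][CH:9]=[CH:7][CH2:10][S:6](=O)(=O)[CH2:2]1>>CO[C:3](/[CH:8]=[CH:9]\[CH:7]=[CH2:10])=[CH2:2].O=[S:6]=O`

`N#C[C:3]1=[CH:8][CH:9]=[CH:7][CH2:10][S:6](=O)(=O)[CH2:2]1>>N#C[C:3](/[CH:8]=[CH:9]\[CH:7]=[CH2:10])=[CH2:2].O=[S:6]=O`

One class holds both reactions shown: taken from left to right as drawn, either one is a cheletropic loss of sulfur dioxide from a 2,7-dihydrothiepine 1,1-dioxide to a hexa-1,3,5-triene whose middle double bond is cis along the chain.

In both the methoxy member and the cyano member, the left-hand side is one molecule: a seven-membered ring with a sulfur atom that carries two oxygens. The right-hand side in both is two molecules: an open six-carbon chain with three double bonds, and sulfur dioxide. On the left, the sulfur is tied into the ring by two bonds to carbon. C10-S6 breaks and C2-S6 breaks, and the right-hand side has S6 free of carbon, with the chain ending in C2 at one side and C10 at the other. The carbon framework also has its double bonds in new places. C10-C7, C9-C8 and C3-C2 each rises to a double bond. C7-C9 and C8-C3 each drops to a single bond. The one group that is changed stands on C3: a methoxy group in the methoxy member, a cyano group in the cyano member. It stands on C3 on both sides, and C3 is an atom whose bonds change, as one end of C8-C3 and of C3-C2. On the left, C3 has no bond to S6 and stands next to C2, one of the two carbons bonded to S6. On the right, C3 carries the group and is double-bonded to C2, the end of the chain.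

What is compared throughout is the electronic reaction energy at B3LYP-D3(BJ)/def2-SVP; structures are not part of the comparison: reactants and products are the gas-phase ones in both media; both reaction energies are defined alike: the difference between the separate, relaxed molecules of the two sides, with the left-hand side subtracted; two reaction energies within 1.0 kcal/mol of each other are too close to call; otherwise the more negative one is named as the lower.

In the gas phase the methoxy member shows a reaction energy of 12.8 kcal/mol, the cyano member one of 11.7 kcal/mol, so that the cyano member lies 1.1 kcal/mol lower.

The methoxy member has a reaction energy of 15.8 kcal/mol in a conductor-like polarizable continuum model of acetonitrile, the cyano member one of 15.8 kcal/mol, one and the same value to the tenth: no lower member is named.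

The cyano member's reaction energy less the methoxy member's equals the energy of an exchange on paper, in which the cyano member's reaction runs forwards and the methoxy member's backwards.

The shifts from the gas phase to the conductor-like model of acetonitrile are +3.0 kcal/mol (the methoxy member) and +4.1 kcal/mol (the cyano member); the difference between the two changes by 1.1 kcal/mol, from -1.1 kcal/mol to 0.0 kcal/mol.

For 128 counted pairs from 92 reactions of the class, signs aside, the median is 3.0 kcal/mol for a reaction energy's shift and 0.4 kcal/mol for a difference's change, and 0.7 kcal/mol bounds the change in eight pairs out of ten; 82 pairs can be ranked in the gas phase, and in the conductor-like model of acetonitrile the ranking is unchanged in 70, reversed in none and lost, as too close, in 12; the pairs counted for the class include this pair.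

For one more pair from the class, no correction is applied: the difference in the gas phase is taken over in the conductor-like model of acetonitrile, and eight times out of ten that misses by 0.7 kcal/mol or less; in 70 of the 82 ranked pairs the lower member stays the same; for a single reaction energy the median shift is 3.0 kcal/mol: at least twice a difference's 0.4 kcal/mol; agreement between the two settings is counted; the accuracy of the continuum model is a separate matter.

For this pair the rule is off by 1.1 kcal/mol, a miss outside the 0.7 kcal/mol that covers eight pairs in ten; the cyano member lies lower in the gas phase, while in the conductor-like model of acetonitrile no lower member can be named.

How often such an estimate holds was counted on some computed cases of the class; for further cases it may hold less often.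

B3LYP-D3(BJ)/def2-SVP puts the gas-phase reaction energies too low: on the same geometries ωB97M-V/def2-TZVP gives +21.4 kcal/mol for the methoxy member and +19.5 kcal/mol for the cyano member.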